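What could the forecaster see, and what could it not? It had the structures, the list of bonds that change, the level, the medium and the question; it had no number from the calculation. The step as drawn runs `C[S@@+:7]([CH2-:4])[CH2:9][CH2:8]CC#N>>C[S:7][CH3:4].N#CC[CH:8]=[CH2:9]`.

As drawn, from left to right, this step is an alpha',beta elimination of a free sulfonium ylide over five centres, the ylide carbon taking the beta hydrogen, giving an alkene and a sulfide.

What can be read off the drawing? S7 carries a formal positive charge and is bonded to a methyl group, to C4 and to C9. C4 carries the formal negative charge. C9 is bonded to C8, and C8 bears H8 and a methylene group that carries the cyano group. In the same step H8-C4 forms, H8-C8 breaks, C9-S7 breaks and C8-C9 rises to a double bond. The reacting atoms make a ring of five: S7, C4, H8, C8 and C9.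

From these structures the forecaster reasoned that C4 would act as a strong internal base. It reasoned that the positive sulfur would make C9-S7 a good leaving group. The forecaster thought that a ring of five would keep the barrier from being very low. It assumed that related ylide eliminations would go on gentle heating but not spontaneously, and it argued from that to its figure for the barrier. The forecaster argued that a strong base and a good leaving group in an energy-releasing step should keep the transition state from being late. It thought that moving a proton between two carbons would take substantial motion, and it judged that the transition state should not be very early. The forecaster concluded that the transition state would be central. It expected H8 to stand closer to C8 than to C4 there.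

What has to be known now? The energies come next, and they need a convention. Unless something else is named, an energy here is an electronic energy at ωB97M-V/def2-TZVP on geometries from B3LYP-D3(BJ)/def2-SVP in the gas phase, and a barrier is counted from the minimum at the reactant end of the path. Across the whole step the calculation places a -33.9 kcal/mol reaction energy in electronic energy between the minima at the two ends of the path at ωB97M-V/def2-TZVP//B3LYP-D3(BJ)/def2-SVP in the gas phase. How high is the pass between the two ends? In the calculation, on the geometries optimised at B3LYP-D3(BJ)/def2-SVP, the saddle point's and those of the minima on both sides, the barrier in electronic energy above the minimum at the reactant end of the path in the gas phase comes to 6.3 kcal/mol at B3LYP-D3(BJ)/def2-SVP, 7.2 kcal/mol at B3LYP-D3(BJ)/6-31G(d), 9.9 kcal/mol at M06-2X/6-31G(d), 10.4 kcal/mol at ωB97X-D/6-311+G(d,p) and 13.8 kcal/mol at ωB97M-V/def2-TZVP. The blind forecast of 22.0 kcal/mol for the barrier in electronic energy above the minimum at the reactant end of the path at ωB97M-V/def2-TZVP//B3LYP-D3(BJ)/def2-SVP in the gas phase lies 8.2 kcal/mol over the calculated value.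

Geometry comes next, and each stretch needs its starting length. For the two bonds that break, the optimised reactant has H8-C8 at 1.11 Å at the reactant end of the path and C9-S7 at 1.99 Å. What distance separates H8 from C4 at the saddle point? The optimised structure has H8-C4 at 1.65 Å at the transition state. The forecast of 1.48 Å for H8-C4 is 0.17 Å shorter than the calculated value. The finished bond stands with H8-C4 at 1.10 Å at the product end of the path.

And the bond that H8 leaves? The same saddle point shows H8-C8 at 1.24 Å at the transition state. The forecast of 1.30 Å for H8-C8 is 0.06 Å longer than the calculated value and counts as a hit. The departing sulfur stands with C9-S7 at 2.33 Å. How are the departing hydrogen and the departing sulfur arranged about C8-C9? The saddle point has an angle H8-C8-C9-S7 of -1° at the transition state.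

Lengths of different bonds still leave open how far each has come, and for that a bond order is needed. The bond orders are of Wiberg's kind, in the IAO basis and the charges are IAO charges, at B3LYP-D3(BJ)/def2-SVP. The saddle point carries an H8-C4 bond order of 0.31 at the transition state and an H8-C8 bond order of 0.64. The bond order of H8-C8 at the transition state, 0.64, is larger than that of C9-S7, 0.44. The same structure has a C8-C9 bond order of 1.26 at the transition state and a C4-S7 bond order of 1.25.

Where does the charge sit along the way? The calculation sets 0.70 e on S7 at the reactant end of the path beside 0.48 e on S7 at the transition state, and -0.78 e on C4 at the reactant end of the path beside -0.63 e on C4 at the transition state.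

Does the path break into separate events? Along the path the bonds change in one stage, and along the path H8-C8 and H8-C4 change together. Likewise, along the path H8-C8 and C9-S7 change together.

How far along is the saddle point, then? H8-C4 stands at 29% of its change in bond order at the transition state, and H8-C8 stands at 29% of its change in bond order. At the transition state, H8-C8 and H8-C4 are about equally far along. For the sulfur bond, C9-S7 stands at 35% of its change in bond order at the transition state. The three forming and breaking bonds have made 31% of their change in bond order on average. The blind forecast that the transition state would be central does not hold: the saddle point is early.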